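Start with what sits on the reacting atoms in `C1CCC([C:3](/[CH:6]=[CH:2]\[CH:5]=[CH2:9])=[O:7])C1>>C1CCC([C:3]2=[CH:6][CH:2]=[CH:5][CH2:9][O:7]2)C1`: the carbonyl carbon C3 carries a cyclopentyl ring, and the other end of the chain, C9, is a methylene carbon with two hydrogens. The step drawn here, read from left to right, is a 6 pi electrocyclic ring closure. What do you have on the left? An open-chain ketone: O7 is double-bonded to C3, and from C3 a carbon chain runs through C6, C2 and C5 to C9, with double bonds between C6 and C2 and between C5 and C9. Each of C6, C2 and C5 carries one hydrogen, and the double bond between C6 and C2 is drawn Z. What do you have on the right? A six-membered ring of five carbons and one oxygen, with two carbon-carbon double bonds and a methylene group beside the oxygen. Which bond is new? C9-O7 forms. Which bond is gone? None, as drawn. What becomes of the double bonds you started with? C3-O7 drops to a single bond, C2-C6 drops to a single bond, and C9-C5 drops to a single bond. Meanwhile C6-C3 rises to a double bond, and C5-C2 rises to a double bond. Each reaction energy is taken between the reactant and the product, each at its lowest located minimum; the geometries come from B3LYP-D3(BJ)/def2-SVP and stay the same at both levels; the energies are electronic, in the gas phase. This step's reaction energy is 0.5 kcal/mol at B3LYP-D3(BJ)/def2-SVP and 2.5 kcal/mol at B3LYP-D3(BJ)/def2-TZVP: a shift of +2.0 kcal/mol. Among the 178 steps counted for this class, the shift has a median of +2.9 kcal/mol, eight of ten from +2.0 kcal/mol to +3.5 kcal/mol; this step is among those counted and lies at the lower end of that span. Given a further step of the class, the estimate of the reaction energy at B3LYP-D3(BJ)/def2-TZVP is the value at B3LYP-D3(BJ)/def2-SVP plus 2.9 kcal/mol; the margin is 0.9 kcal/mol, that span's farthest reach from its median; such a margin covers the move from one level to the other and says nothing of the error left at the second. On this step: 0.5 kcal/mol plus 2.9 kcal/mol gives 3.4 kcal/mol, where B3LYP-D3(BJ)/def2-TZVP gives 2.5 kcal/mol, a gap of 0.9 kcal/mol, inside the margin.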